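`COc1ccccc1[C:7](=[CH2:1])[CH2:5][O:8][C:3](C)=[S:2]`

The ring in which the bonds change holds six atoms, S2, C3, O8, C5, C7 and C1, and the reaction is drawn as `COc1ccccc1[C:7](=[CH2:1])[CH2:5][O:8][C:3](C)=[S:2]>>COc1ccccc1[C:7]([CH2:1][S:2][C:3](C)=[O:8])=[CH2:5]`. In the reactant these six atoms form an open chain with S2 and C1 at its ends. S2 is doubly bonded to C3, which also carries a methyl group and a single bond to O8. O8 is bonded to the methylene carbon C5, and C5 to C7, which holds a double bond to the terminal methylene carbon C1. C5, C7 and C1 make up a three-carbon unit with C7 in the middle. C5 and C1 each carry two hydrogens. C7 bears a phenyl ring, and that ring has a methoxy group on the ring carbon next to the point of attachment. S2-C1 forms and joins the two ends of the chain, closing the ring of six atoms, and O8-C5 breaks in the same step. C3-O8 rises to a double bond and S2-C3 drops to a single bond. C5-C7 rises to a double bond and C7-C1 drops to a single bond. In the product C5 is the terminal methylene carbon, C1 is a methylene carbon bearing sulfur, and C3 is a carbonyl carbon bearing sulfur and the methyl group.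
34 reactions that we have computed ourselves make up a card (the numbers of one class's reactions, counted together) of this reaction's class: each is, as drawn, a [3,3] rearrangement of an O-allylic thiono compound to the S-allylic thiolo compound, drawn as one step; all of them start from an O-allyl thionoacetate with a group on the middle carbon of the allyl part; of each the card counts the path that passes through a chair-shaped saddle point. Measured from the minimum at the reactant end of the path, every barrier here is an electronic energy at ωB97M-V/def2-TZVP//B3LYP-D3(BJ)/def2-SVP in the gas phase. The barriers on the card centre on a median of 33.3 kcal/mol and, for eight of ten, stay between 32.5 kcal/mol and 35.9 kcal/mol. For a member left out, the estimate by the others' median lies 1.5 kcal/mol from its calculated barrier on the mean; it comes within two kcal/mol for 76% of the members. For this reaction, left out of the count, the card says 33.2 kcal/mol. The barrier that the calculation finds for this reaction is 35.1 kcal/mol. Among the card's barriers this one lies inside the span that holds eight of ten. The estimate is 1.9 kcal/mol too low; this miss is larger than the card's mean error, 1.5 kcal/mol. At the saddle point, for S2-C1 the card's middle eight tenths run from 2.55 Å to 2.63 Å, the card's estimate is 2.59 Å, the calculated length 2.57 Å; for O8-C5 the card's middle eight tenths run from 1.88 Å to 1.91 Å, the card's estimate is 1.89 Å, the calculated length 1.90 Å.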